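The forecaster saw the two drawn structures, the list of bonds that change, the method and the medium; it saw no energy, no optimised length and no bond order. The reactant is `C=[C:6]1C=[C:8]1[CH:1]=[N+:2]=[C-:4]C`. Its three-membered ring contains C6 and C8. C6 carries an exocyclic methylene group, and C8 carries the side chain that runs through C1 and N2 to C4. As drawn, N2 has a formal positive charge and C4 a formal negative charge, and C4 also bears a methyl group. The product is `C=[C:6]1C=[C:8]=[CH:1][N:2]=[C:4]1C`, a six-membered ring in which C4 is joined to C6 and in which C6 and C8 are no longer direct neighbours. Two events can be read off the drawings: C4-C6 forms and C6-C8 breaks. In the same step C1-N2 drops to a single bond and C1-C8 rises to a double bond, which leaves C8 with two cumulated double bonds inside the new ring. The formal charges on N2 and C4 are gone in the product.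

From these structures the forecaster reasoned that the negatively charged C4 would swing round and attack C6 while the small ring opens. It expected the loss of the formal charges and the opening of the three-membered ring to make the step release energy. The forecaster concluded that a step of this kind should have an early transition state. The new bond was expected to be still long there. The ring bond should be only somewhat stretched, since the forecaster thought that it could not give way until the new bond had begun to deliver electrons toward C8 and C1. The methyl group on C4 was thought to change little. The exocyclic methylene group was expected to take up electrons as the ring opens, and the forecaster reasoned that this would ease the climb. The forecaster judged that a reactive dipole attacking an activated ring carbon within the same molecule should need only a moderate activation.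

The calculation can now be followed in the order of these questions, beginning with the geometry. As to the course of the reaction, the path has a single stage. The ring bond starts out with C6-C8 at 1.45 Å at the reactant end of the path, and the new bond ends with C4-C6 at 1.50 Å at the product end of the path. Between these limits, the optimised saddle point has C4-C6 at 2.14 Å at the transition state. For this forming bond, the forecast of 2.30 Å for C4-C6 is 0.16 Å longer than the calculated value. The ring bond is found with C6-C8 at 1.65 Å. The forecast of 1.85 Å for C6-C8 is 0.20 Å longer than the calculated value.

Lengths alone do not say how much of the bonding has changed, and bond orders are the next thing to ask about. A convention is needed here: charges are IAO charges and bond orders are Wiberg bond orders in the IAO basis, at B3LYP-D3(BJ)/def2-SVP. The saddle point shows a C4-C6 bond order of 0.38 at the transition state and a C6-C8 bond order of 0.63. The two flanking bonds of the chain stand at a C4-N2 bond order of 1.85 and a C1-C8 bond order of 1.34. Expressed as progress, C4-C6 has made 36% of its change in bond order, and C6-C8 has made 38% of its change in bond order. The whole set of changes has a synchronicity of 0.97 at the transition state. Where the saddle point lies on the path is thereby addressed: the blind forecast that the transition state would be early holds: the saddle point is early.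

The energies remain. Their convention is this: barriers are counted from the minimum at the reactant end of the path; unless something else is named they are given in electronic energy, in the gas phase, at ωB97M-V/def2-TZVP//B3LYP-D3(BJ)/def2-SVP. Between reactant and product the calculation gives a reaction energy of -29.8 kcal/mol in electronic energy between the minima at the two ends of the path at ωB97M-V/def2-TZVP//B3LYP-D3(BJ)/def2-SVP in the gas phase. The climb to the saddle point comes out as a barrier of 36.7 kcal/mol in electronic energy above the minimum at the reactant end of the path at ωB97M-V/def2-TZVP//B3LYP-D3(BJ)/def2-SVP in the gas phase. Regarding that height, the blind forecast of 14.0 kcal/mol for the barrier in electronic energy above the minimum at the reactant end of the path at ωB97M-V/def2-TZVP//B3LYP-D3(BJ)/def2-SVP in the gas phase lies 22.7 kcal/mol under the calculated value.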